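How high is the barrier of this step, and how long are its two changing bonds at the transition state?

Let us begin with what the forecaster could see, and what it could not. It had the structures, the two bonds that change, the level and the medium, and it had no number from the calculation. Here is the step as drawn: `c1ccc2[C@H](C[C@@H]([N:5](C)CCC[CH2:8][Br:3])c2c1)Oc1ccc(cc1)Cl>>c1c(ccc(c1)O[C@H]1C[C@@H]([N+:5]2(C)[CH2:8]CCC2)c2ccccc12)Cl.[Br-:3]`. As drawn, the step is a displacement of bromide by an amine of the same chain, which closes a ring.

Read the drawing with care. In the reactant, N5 carries a methyl group, a carbon of a ring system and a chain of four carbons. That chain ends in C8, which bears Br3. The chlorophenyl ether group stands unchanged on both sides. The product holds a new five-membered ring with a positive charge on its nitrogen, and bromide stands apart as an anion. N5-C8 forms and C8-Br3 breaks.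

Now the reasoning, which you can follow with no computer at hand. The forecaster reasoned that a neutral molecule was separating charge here. The forecaster argued that the barrier would be paid almost entirely by electrostatics within the molecule in the gas phase. The nitrogen should be a fairly strong donor with its three substituents, and bromide should be a good leaving group. The primary carbon C8 should be open to attack. The five-membered closure should allow a reasonably linear approach, though the short chain should bend the angle somewhat. The forecaster reasoned that the carbon-bromine bond would have to stretch far before the ionic attraction compensated. It expected that bond to stand well beyond its normal length, and it expected the forming nitrogen-carbon bond to be fairly advanced. The ring tether should keep that new bond slightly longer than in an unconstrained case.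

Now to the calculation. Behind energies and structures stands OrbMol v2 (a neural network potential). Numbers mean gas-phase electronic energy, counted from the starting minimum.

The step has a barrier of 23.7 kcal/mol, and the blind guess of 24.0 kcal/mol for the barrier proved 0.3 kcal/mol too high. For the balance of the whole step, there is a reaction energy of -3.5 kcal/mol from the first minimum to the last, where the products lie together as an ion pair. The path was traced from one starting conformer.

What of the two bonds? GFN2-xTB gave the Wiberg bond orders. The two changing bonds carry an N5-C8 bond order of 0.33 at the saddle and a C8-Br3 bond order of 0.56.

The lengths come next. The bond to bromine appears in the reactant with C8-Br3 measuring 1.95 Å at the start of the path. Against that stands C8-Br3 measuring 2.48 Å in the transition state, and the guess of 2.55 Å for C8-Br3 turned out 0.07 Å too long. The new bond appears in the product with N5-C8 measuring 1.51 Å at the path's product end. Beside it comes N5-C8 measuring 2.03 Å at the saddle point, and the guess of 2.03 Å for N5-C8 turned out right to the printed digit. The potential was fitted to ωB97M-V/def2-TZVPD.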